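`Fc1cccc([C:4]([CH:9]=[C:7]=[O:1])=[O:2])c1.C1C[C:6](=[O:5])C1`

On seeing the structures, the first thought goes to the ketene carbon C7 and to the ketone oxygen O5 on the four-membered ring: `Fc1cccc([C:4]([CH:9]=[C:7]=[O:1])=[O:2])c1.C1C[C:6](=[O:5])C1>>Fc1cccc([C:4]2=[CH:9][C:7](=[O:1])[O:5][C:6]3(CCC3)[O:2]2)c1`.

The step drawn here, read from left to right, is a [4+2] cycloaddition of an alpha-oxoketene with a carbonyl compound to a 1,3-dioxin-4-one.

Partner A is `[O:1]=[C:7]=[CH:9][C:4](=[O:2])c1cccc(F)c1`, which bears O1, O2, C4, C7 and C9, and partner B is `[O:5]=[C:6]1CCC1`, which bears O5 and C6.

In partner A, C4 bears the fluorophenyl ring and O2, and C9 links C4 to C7, which bears O1. Partner B offers O5 on C6, a carbon of its four-membered ring. Two bonds form, O2-C6 and C7-O5. C4-C9 rises to a double bond, while O2-C4, C9-C7 and C6-O5 each drops to a single bond. The product has a six-membered ring with two ring oxygens, and that ring shares one carbon with the four-membered ring.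

The forecaster judged the central ketene carbon C7 to be strongly electrophilic. It reasoned that the conjugated carbonyl and the aryl ring would pull electron density away from that carbon. The ketone oxygen O5 was thought to be the nucleophilic end of partner B. The forecaster pictured the making of C7-O5 as close to the addition of a carbonyl oxygen to a ketene, and it expected a compact distance for this bond at the saddle point. The forecaster expected O2-C6 to stay long, because it saw a weakly nucleophilic acyl oxygen meeting a ketone carbon. C6 would become strongly electrophilic only once O5 had begun to donate. The forecaster concluded that the transition state would be central overall, with one bond largely made and the other hardly begun. The forecaster reasoned that joining two molecules would carry an entropic cost, and it judged the free-energy barrier from that cost.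

The optimised saddle point has a single imaginary frequency of 150i cm-1. O2-C6 makes up 45% of the stretching of the two forming bonds in the imaginary mode, and C7-O5 makes up 55% of the stretching of the two forming bonds in the imaginary mode.

How long are the two contacts at this point? The acyl oxygen and the ketone carbon are taken up here, and the structure has an O2-C6 distance of 2.24 Å at the transition state. The forecast of 2.30 Å for O2-C6 was 0.06 Å too long, which counts as a hit. Next comes an O2-C6 distance of 1.43 Å at the product end of the path.

The ketene carbon and the ketone oxygen are the other pair, with a C7-O5 distance of 1.91 Å at the transition state. The forecast of 1.80 Å for C7-O5 was 0.11 Å too short, which counts as a hit. Its counterpart along the path is a C7-O5 distance of 1.38 Å at the product end of the path.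

How far have the bonds come in terms of electrons? For this question, by bond order is meant the Wiberg bond order in the IAO basis, by charge the IAO charge, at B3LYP-D3(BJ)/def2-SVP. The saddle point has a bond order of 0.14 for O2-C6 at the transition state and a bond order of 0.32 for C7-O5. The framework of partner A shows a bond order of 1.21 for C4-C9, a bond order of 1.59 for O2-C4 and a bond order of 1.43 for C9-C7. The remaining carbonyl of that partner has a bond order of 1.99 for O1-C7, and the carbonyl of partner B has a bond order of 1.65 for C6-O5. O2-C6 has covered 15% of the way to its product bond order, and C7-O5 has covered 33% of the way to its product bond order. The two forming bonds have made 24% of their change in bond order on average. The blind forecast that the transition state would be central does not hold: the saddle point is early.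

What has happened to the charge by this point? Between the molecules, partner A has taken up 0.16 e of charge at the transition state, and partner B has given up 0.16 e of charge at the transition state. At the ketene carbon the calculation has 0.52 e on C7 at the reactant end of the path and 0.48 e on C7 at the transition state. The ketone oxygen carries -0.40 e on O5 at the reactant end of the path and -0.35 e on O5 at the transition state.

What do the frontier orbitals of the separate molecules look like? One molecule has the HOMO of partner A at -7.2 eV at B3LYP-D3(BJ)/def2-SVP and the LUMO of partner A at -2.1 eV at B3LYP-D3(BJ)/def2-SVP. The other has the HOMO of partner B at -6.8 eV at B3LYP-D3(BJ)/def2-SVP and the LUMO of partner B at -0.8 eV at B3LYP-D3(BJ)/def2-SVP. Across the pair, the gap from the HOMO of partner A to the LUMO of partner B at B3LYP-D3(BJ)/def2-SVP, 6.4 eV, is larger than the gap from the HOMO of partner B to the LUMO of partner A at B3LYP-D3(BJ)/def2-SVP, 4.7 eV.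

What remains is the energy of the step. What follows is free energy (low modes after Grimme, 1 atm) at ωB97M-V/def2-TZVP on geometries from B3LYP-D3(BJ)/def2-SVP in the gas phase wherever nothing else is named, with each barrier counted from the separated molecules. Each molecule pays for reaching the geometry of the saddle point, and the electronic distortion energy of partner B at B3LYP-D3(BJ)/def2-SVP in the gas phase, 2.8 kcal/mol, is smaller than that of partner A, 16.3 kcal/mol. Against this cost stands an electronic interaction energy of -22.0 kcal/mol between the two distorted partners at the transition state at B3LYP-D3(BJ)/def2-SVP in the gas phase. The step as a whole comes with a reaction energy of -9.9 kcal/mol in free energy (low modes after Grimme, 1 atm) between the separate, relaxed molecules of the two sides at ωB97M-V/def2-TZVP//B3LYP-D3(BJ)/def2-SVP in the gas phase.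

How high is the barrier? In the calculation, the barrier in free energy (low modes after Grimme, 1 atm) above the separated molecules in the gas phase, always with the saddle point and the minima on both sides as optimised at B3LYP-D3(BJ)/def2-SVP, comes to 13.0 kcal/mol at B3LYP-D3(BJ)/def2-SVP, 19.8 kcal/mol at B3LYP/6-31G(d), 13.0 kcal/mol at B3LYP-D3(BJ)/6-31G(d), 19.3 kcal/mol at M06-2X/def2-TZVP and 18.2 kcal/mol at ωB97M-V/def2-TZVP. The blind forecast of 24.0 kcal/mol for the barrier in free energy (low modes after Grimme, 1 atm) above the separated molecules at ωB97M-V/def2-TZVP//B3LYP-D3(BJ)/def2-SVP in the gas phase was 5.8 kcal/mol too high.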